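`C=C/[CH:4]=[N+:5](/C)[O-:1].CC(=O)[C:6](C)=[CH2:3]`

The ring of five atoms in which the bonds change, O1, N5, C4, C3 and C6, is assembled from two molecules: `C=C/[CH:4]=[N+:5](/C)[O-:1].CC(=O)[C:6](C)=[CH2:3]>>C=C[C@H:4]1[N:5](C)[O:1][C@@:6](C)(C(C)=O)[CH2:3]1`. The step drawn here, read from left to right, is a 1,3-dipolar cycloaddition of a nitrone to an alkene.

What does each partner bring to that ring? One brings O1 and N5, with a methyl group on N5, and C4, which carries the vinyl group. The other brings C3, a methylene end, and C6, which bears a methyl group and the acetyl group. C4-C3 and O1-C6 are the two new bonds. C4-N5 drops to a single bond, and C3-C6 drops to a single bond. The saddle point between the two sides is exo, with the acetyl carbonyl group s-cis to the reacting C3-C6 double bond.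

How high does this saddle point stand? A barrier can be quoted only once a convention for counting it is fixed. What follows is electronic energy at ωB97M-V/def2-TZVP on geometries from B3LYP-D3(BJ)/def2-SVP in the gas phase, with each barrier counted from the separated molecules, wherever nothing else is named. On that convention, the calculation arrives at a 13.6 kcal/mol barrier above the separated molecules, in electronic energy at ωB97M-V/def2-TZVP//B3LYP-D3(BJ)/def2-SVP in the gas phase.

What becomes of that figure when the bare electronic energy gives way to other kinds of energy? Zero-point energy is the first addition to the count, and it brings a 14.8 kcal/mol barrier above the separated molecules, in electronic energy with zero-point energy at ωB97M-V/def2-TZVP//B3LYP-D3(BJ)/def2-SVP in the gas phase. Enthalpy is the next kind on the way, with a 14.2 kcal/mol barrier above the separated molecules, in enthalpy at ωB97M-V/def2-TZVP//B3LYP-D3(BJ)/def2-SVP in the gas phase.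

And the free energy? The free energy of activation is the difference in Gibbs free energy between the saddle point and the separated starting molecules, at a chosen temperature and standard state. The harmonic treatment yields a 28.5 kcal/mol barrier above the separated molecules, in free energy (harmonic, 1 atm) at ωB97M-V/def2-TZVP//B3LYP-D3(BJ)/def2-SVP in the gas phase. Grimme's treatment of the low modes yields a 28.8 kcal/mol barrier above the separated molecules, in free energy (low modes after Grimme, 1 atm) at ωB97M-V/def2-TZVP//B3LYP-D3(BJ)/def2-SVP in the gas phase. A change of standard state then brings a 26.6 kcal/mol barrier above the separated molecules, in free energy (harmonic, 1 M) at ωB97M-V/def2-TZVP//B3LYP-D3(BJ)/def2-SVP in the gas phase. With Grimme's low modes, that standard state brings a 26.9 kcal/mol barrier above the separated molecules, in free energy (low modes after Grimme, 1 M) at ωB97M-V/def2-TZVP//B3LYP-D3(BJ)/def2-SVP in the gas phase.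

Does the figure also depend on the method applied to these fixed geometries? Four levels can be set side by side on one and the same saddle point. In the calculation, the barrier in electronic energy above the separated molecules in the gas phase, always with the saddle point and the minima on both sides as optimised at B3LYP-D3(BJ)/def2-SVP, comes to 8.8 kcal/mol at B3LYP-D3(BJ)/def2-SVP, 12.7 kcal/mol at M06-2X/6-311+G(d,p), 9.7 kcal/mol at M06-2X/6-31G(d) and 13.6 kcal/mol at ωB97M-V/def2-TZVP. How do the two M06-2X entries stand against the level that made the geometries? With B3LYP-D3(BJ)/def2-SVP as the reference, M06-2X/6-311+G(d,p)//B3LYP-D3(BJ)/def2-SVP gives a barrier, counted from the separated molecules, that is 3.9 kcal/mol higher, in electronic energy in the gas phase. For the smaller basis set, with B3LYP-D3(BJ)/def2-SVP as the reference, M06-2X/6-31G(d)//B3LYP-D3(BJ)/def2-SVP moves the barrier, counted from the separated molecules, by no more than 0.9 kcal/mol, in electronic energy in the gas phase: the two values count as about the same.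

Where does the step lead, once C4-C3 and O1-C6 stand in the five-membered ring of the product? The step ends with a -21.4 kcal/mol reaction energy between the minima at the two ends of the path, in electronic energy at ωB97M-V/def2-TZVP//B3LYP-D3(BJ)/def2-SVP in the gas phase. The geometry's own level gives a -12.0 kcal/mol reaction energy between the minima at the two ends of the path, in electronic energy at B3LYP-D3(BJ)/def2-SVP in the gas phase.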